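Bonds to make and break, by atom label, come straight off the drawing: `FC(F)(F)[C:8]1=[C:4](c2ccccn2)[CH2:6][C:3](=[O:9])[CH2:2]1>>[O+:9]#[C-:3].FC(F)(F)[C:8]([C:4](c1ccccn1)=[CH2:6])=[CH2:2]`. The step drawn here, read from left to right, is a cheletropic loss of carbon monoxide from a cyclic ketone to a diene.

Left of the arrow: one molecule, a five-membered carbocycle holding a ketone and one carbon-carbon double bond. Going round it, the labelled atoms run C8, C4, C6, C3, C2, and C2 is bonded back to C8. C3 is the carbonyl carbon, with O9 as its oxygen. Its ring neighbours, C6 and C2, are methylene carbons with two hydrogens each. C8 and C4 are the two alkene carbons. C8 carries a trifluoromethyl group. C4 carries a pyridine ring, attached through the ring carbon next to the pyridine nitrogen.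

Right of the arrow: two molecules. One is carbon monoxide, made of C3 and O9 alone, drawn with a formal minus charge on C3 and a formal plus charge on O9. The other is an open-chain diene with the carbon chain C2, C8, C4, C6 and a methylene end at C2 and at C6.

Two bonds break, C6-C3 and C2-C3, and both belong to the carbonyl carbon. The drawing has no new pair of bonded atoms. What is new on the product side is a matter of bond order: C6-C4 rises to a double bond, C8-C2 rises to a double bond, C4-C8 drops to a single bond, and C3-O9 rises to a triple bond.

Reaction energies are differences between the separate, relaxed molecules of the two sides; both levels are run on one set of geometries, from B3LYP-D3(BJ)/def2-SVP; electronic energies in the gas phase are used throughout. The reaction energy of this step is 33.2 kcal/mol at B3LYP-D3(BJ)/def2-SVP, 26.8 kcal/mol at ωB97M-V/def2-TZVP, a shift of -6.4 kcal/mol. Among the 454 steps counted for this class, shifts run from -6.5 kcal/mol to -3.4 kcal/mol in eight cases of ten, with a median of -4.6 kcal/mol; this step, one of those counted, lies inside that span. On a further step of the class, take 4.6 kcal/mol off its reaction energy at B3LYP-D3(BJ)/def2-SVP to estimate the one at ωB97M-V/def2-TZVP, allowing 1.9 kcal/mol, as far as that span reaches from the median; what the margin covers is the shift's spread among the counted steps, not the error of either level. This step by the rule: 33.2 kcal/mol less 4.6 kcal/mol comes to 28.6 kcal/mol; the value computed at ωB97M-V/def2-TZVP is 26.8 kcal/mol, a gap of 1.8 kcal/mol, inside the margin.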